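Student: When I read "the barrier" of a step, which number is that, given that one saddle point seems to carry several?

Tutor: The bonds to be made and broken stand in the drawn reaction, `Clc1ccccc1C[C:5]#[CH:8].C[S:2][OH:4]>>C[S@:2]([C:5](Cc1ccccc1Cl)=[CH2:8])=[O:4]`: C8-H4 forms, C5-S2 forms, and O4-H4 breaks. As drawn, from left to right, this step is a syn addition of a sulfenic acid to an alkyne over five centres, giving the vinyl sulfoxide.

Read the partners atom by atom. C5 and C8 are the two alkyne carbons: C5 carries the methylene group that links it to the chlorophenyl ring, and C8 carries its own hydrogen. S2 bears a methyl group and O4, and O4 bears H4. In the product, S2 keeps its methyl group and O4 and has C5 as a new neighbour, while H4 has moved from O4 to C8.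

Now your question can be put exactly. How high does this saddle point stand above the separated molecules? Does that height depend on the kind of energy we quote? And does it depend on the level of theory?

We need a convention before any number. Energies are given in electronic energy at ωB97M-V/def2-TZVP//B3LYP-D3(BJ)/def2-SVP in the gas phase, unless something else is named, and a barrier is counted from the separated molecules. On that footing the step has a barrier of 10.9 kcal/mol at ωB97M-V/def2-TZVP//B3LYP-D3(BJ)/def2-SVP in the gas phase, in electronic energy, above the separated molecules.

Keep the saddle point and change the kind of energy, one move at a time. Zero-point energy comes in, and the step shows a barrier of 9.7 kcal/mol at ωB97M-V/def2-TZVP//B3LYP-D3(BJ)/def2-SVP in the gas phase, in electronic energy with zero-point energy, above the separated molecules. Going on to enthalpy, we reach a barrier of 8.9 kcal/mol at ωB97M-V/def2-TZVP//B3LYP-D3(BJ)/def2-SVP in the gas phase, in enthalpy, above the separated molecules. The next move is to free energy, and with it comes a barrier of 23.0 kcal/mol at ωB97M-V/def2-TZVP//B3LYP-D3(BJ)/def2-SVP in the gas phase, in free energy (harmonic, 1 atm), above the separated molecules.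

The low vibrations can be handled differently. The treatment after Grimme gives each vibration an entropy between that of a harmonic oscillator and that of a free rotor, the softer the vibration the closer to the rotor, while zero-point energy and enthalpy stay harmonic. In that treatment the step has a barrier of 23.6 kcal/mol at ωB97M-V/def2-TZVP//B3LYP-D3(BJ)/def2-SVP in the gas phase, in free energy (low modes after Grimme, 1 atm), above the separated molecules.

The standard state is the remaining choice. In the harmonic treatment it brings a barrier of 21.1 kcal/mol at ωB97M-V/def2-TZVP//B3LYP-D3(BJ)/def2-SVP in the gas phase, in free energy (harmonic, 1 M), above the separated molecules. The treatment after Grimme brings a barrier of 21.7 kcal/mol at ωB97M-V/def2-TZVP//B3LYP-D3(BJ)/def2-SVP in the gas phase, in free energy (low modes after Grimme, 1 M), above the separated molecules.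

Next, hold the geometries still and change the level. The barrier in electronic energy above the separated molecules in the gas phase, always with the saddle point and the minima on both sides as optimised at B3LYP-D3(BJ)/def2-SVP, comes to 4.2 kcal/mol at B3LYP-D3(BJ)/def2-SVP, 10.6 kcal/mol at M06-2X/6-31G(d), 3.8 kcal/mol at PBE0-D3(BJ)/def2-TZVP, 9.7 kcal/mol at ωB97X-D/def2-SVP and 10.9 kcal/mol at ωB97M-V/def2-TZVP.

Each of these can be read against the level that produced the geometries. Take them one at a time. Set against B3LYP-D3(BJ)/def2-SVP, M06-2X/6-31G(d)//B3LYP-D3(BJ)/def2-SVP raises the barrier, counted from the separated molecules, by 6.4 kcal/mol, both in electronic energy in the gas phase. Next, set against B3LYP-D3(BJ)/def2-SVP, ωB97X-D/def2-SVP//B3LYP-D3(BJ)/def2-SVP raises the barrier, counted from the separated molecules, by 5.5 kcal/mol, both in electronic energy in the gas phase. Then, set against B3LYP-D3(BJ)/def2-SVP, PBE0-D3(BJ)/def2-TZVP//B3LYP-D3(BJ)/def2-SVP moves the barrier, counted from the separated molecules, by 0.4 kcal/mol, which counts as about the same, both in electronic energy in the gas phase.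

Finally, look at where the step leads. The step ends with a -24.5 kcal/mol reaction energy at ωB97M-V/def2-TZVP//B3LYP-D3(BJ)/def2-SVP in the gas phase, in electronic energy, between the minima at the two ends of the path. The path also has a -17.7 kcal/mol reaction energy at B3LYP-D3(BJ)/def2-SVP in the gas phase, in electronic energy, between the minima at the two ends of the path.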